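`C[C@H](F)[CH:8]=[O+:4][BH3-:3]`

H3-C8 has to be made and B3-H3 has to be broken in `C[C@H](F)[CH:8]=[O+:4][BH3-:3]>>C[C@H](F)[CH2:8][O:4][BH2:3]`. As drawn, from left to right, this step is a hydride shift from boron to carbon in the Lewis adduct of a borane and a carbonyl compound. On the left, B3 is bonded to O4 and holds H3 and two other hydrogens, and O4 is doubly bonded to C8. O4 carries a formal positive charge and B3 a formal negative charge. C8 holds one hydrogen and is bonded to the carbon that bears fluorine and a methyl group. On the right, C8 holds two hydrogens, the former H3 among them, B3 keeps its two other hydrogens and its link to O4, and both formal charges are gone. C8-O4 drops to a single bond. The carbon bearing fluorine is drawn alike on both sides.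

H3 is the one atom that changes partners, and B3 and C8 are both bonded to O4, so it passes between two neighbours of the same oxygen. Two conventions hold for all that comes. Unless something else is named, an energy here is an electronic energy at B3LYP-D3(BJ)/def2-SVP in the gas phase, and a barrier is counted from the minimum at the reactant end of the path. Bond orders are Wiberg bond orders in the IAO basis. The path has a single stage.

Three things about the crossing are open: where the transition state lies, how much of the bond change has happened there, and how high it stands. Where does the transition state lie? The transition state comes at 9% of the stretch of the path in which the bonds change.

How much of the making of H3-C8 and the breaking of B3-H3 has happened at that point? The two forming and breaking bonds have made 8% of their change in bond order at the transition state, on average: by that measure (under 40% early, over 60% late) it is early; where it lies on the way, in per cent of the stretch, is another measure.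

How high does the transition state stand? The calculation gives a barrier in electronic energy above the minimum at the reactant end of the path at B3LYP-D3(BJ)/def2-SVP in the gas phase that comes to 14.4 kcal/mol. Beside it stands a barrier in electronic energy above the minimum at the reactant end of the path at ωB97M-V/def2-TZVP//B3LYP-D3(BJ)/def2-SVP in the gas phase that comes to 13.0 kcal/mol.

What distances does H3 keep to C8 and to B3 at points along the stretch, and what is the energy there? At 24% of the stretch of the path in which the bonds change the electronic energy at B3LYP-D3(BJ)/def2-SVP in the gas phase is 13.5 kcal/mol above the minimum at the reactant end of the path, with H3-C8 at 1.89 Å (bond order 0.14), B3-H3 at 1.27 Å (0.76).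

Then, with the eye on H3-C8 and B3-H3, at 75% of that stretch the energy is -15.3 kcal/mol, with H3-C8 at 1.14 Å (bond order 0.79), B3-H3 at 1.75 Å (0.11). At 75% of that stretch the path is not yet at its end: the energy there lies 26.7 kcal/mol above the minimum at the product end of the path. For the whole step there is a reaction energy in electronic energy between the minima at the two ends of the path at B3LYP-D3(BJ)/def2-SVP in the gas phase that comes to -42.0 kcal/mol.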